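The forecaster thought first of the lactone bridge on seeing the structures. What has to be read off them comes next, and the step as drawn is `O=[C:6]1[C@@H:1]2C[C@H](c3cccc(Cl)c3)[C@@H:9]([CH:7]=[CH:4]2)[O:5]1>>O=[C:6]=[O:5].Clc1cccc([C@H]2C[CH:1]=[CH:4][CH:7]=[CH:9]2)c1`. The step drawn here, read from left to right, is a retro-Diels-Alder loss of carbon dioxide from the bicyclic adduct of a 2-pyrone and an alkene.

On the left stands a six-membered carbocycle with a bridge of two atoms across it. C6 is bonded to C1, O5 is bonded to C9, and C6 and O5 are bonded to each other. C4 and C7 carry the ring double bond. The methylene group stands next to C1, and the carbon bearing the chlorophenyl ring stands between that methylene and C9. On the right stand carbon dioxide and a six-membered ring with two double bonds. Two bonds break, C1-C6 and C9-O5. C1-C4 rises to a double bond, C7-C9 rises to a double bond, and C4-C7 drops to a single bond. O5-C6 rises to a double bond as well.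

What might a reader conclude from these drawings alone? The forecaster reasoned that C9-O5 was the weaker bond of the two. It expected C9-O5 to stretch further than C1-C6 at the saddle point. The forecaster judged the driving force to be large. It concluded that the transition state should be early. Both bonds should be lengthened short of rupture, in the forecaster's view. The forecaster reasoned that such extrusions needed heating, and it inferred a barrier to match.

Three things have to be known: the height of the climb, the two lengths, and the state of the bonds at the top. How high is the climb? What follows is free energy (low modes after Grimme, 1 atm) at ωB97M-V/def2-TZVP on geometries from B3LYP-D3(BJ)/def2-SVP in the gas phase wherever nothing else is named, with each barrier counted from the reactant at its lowest located minimum. The calculation gives a 37.4 kcal/mol barrier in free energy (low modes after Grimme, 1 atm) above the reactant at its lowest located minimum at ωB97M-V/def2-TZVP//B3LYP-D3(BJ)/def2-SVP in the gas phase. The blind forecast of 31.0 kcal/mol for the barrier in free energy (low modes after Grimme, 1 atm) above the reactant at its lowest located minimum at ωB97M-V/def2-TZVP//B3LYP-D3(BJ)/def2-SVP in the gas phase came out 6.4 kcal/mol too low.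

And what separates the two ends of the step? Here the calculation has a reaction energy in free energy (low modes after Grimme, 1 atm) between the separate, relaxed molecules of the two sides at ωB97M-V/def2-TZVP//B3LYP-D3(BJ)/def2-SVP in the gas phase that comes to -17.6 kcal/mol.

A saddle point needs a check before its geometry is trusted. The optimised structure has a single imaginary frequency of 497i cm-1, and the path runs in one stage.

How far has each bond stretched at that point? On the carbon side of the bridge the path carries us from C1-C6 at 1.53 Å at the reactant end of the path to C1-C6 at 1.77 Å at the transition state. The forecast of 2.15 Å for C1-C6 came out 0.38 Å too long. On the oxygen side the bridge stretches from C9-O5 at 1.45 Å at the reactant end of the path to C9-O5 at 2.23 Å at the transition state. The forecast of 2.35 Å for C9-O5 came out 0.12 Å too long, which counts as a hit.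

Lengths alone leave open how much bonding remains. Bond orders are Wiberg bond orders in the IAO basis and charges are IAO charges, at B3LYP-D3(BJ)/def2-SVP. The bond order of C9-O5 at the transition state, 0.25, is smaller than that of C1-C6, 0.60. What has the ring done by then? The transition state holds a bond order of 1.26 for C1-C4 at the transition state, a bond order of 1.44 for C7-C9 and a bond order of 1.44 for C4-C7. In the departing unit stands a bond order of 1.50 for O5-C6.

Which bond carries the motion across the saddle? C1-C6 makes up 64% of the stretching of the two breaking bonds in the imaginary mode, and C9-O5 makes up 36% of the stretching of the two breaking bonds in the imaginary mode.

How far has each breaking bond come? C1-C6 stands at 36% of its change in bond order at the transition state, and C9-O5 stands at 72% of its change in bond order. The pair shows a synchronicity of 0.67 at the transition state. The two breaking bonds have made 54% of their change in bond order on average at the transition state. The blind forecast that the transition state would be early does not hold: this is a central transition state.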